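The phenyl member: `C[C:5](c1ccccc1)=[N+:7]=[N-:4].FC(F)(F)[C:9]#[CH:8]>>C[C@@:5]1(c2ccccc2)[N:7]=[N:4][CH:8]=[C:9]1C(F)(F)F`. The ethyl member: `CC[C:5](C)=[N+:7]=[N-:4].FC(F)(F)[C:9]#[CH:8]>>CC[C@@:5]1(C)[N:7]=[N:4][CH:8]=[C:9]1C(F)(F)F`.

Taken from left to right as drawn, each of the two reactions is a 1,3-dipolar cycloaddition of a diazo compound to an alkyne.

One change separates the two: the group on C5 is phenyl in the phenyl member and ethyl in the ethyl member. Both members share the atom labels, so the drawing needs telling just once. Left-hand side: two molecules. The diazo compound has C5 double-bonded to N7 and N7 double-bonded to N4, with a formal plus charge on N7 and a formal minus charge on N4; C5 also carries a methyl group. The alkyne has a triple bond between C9 and C8, with a trifluoromethyl group on C9 and a hydrogen on C8. Right-hand side: one molecule, with a five-membered ring running C5, N7, N4, C8, C9 and back to C5, and no formal charges. Two bonds form: C5-C9 and N4-C8. Two multiple bonds of the left-hand side are gone as drawn: C5-N7 drops to a single bond, and the C9-C8 triple bond is drawn as a double bond in the ring. On the right C5 is a ring carbon with four single bonds, and a configuration is drawn there. The changed group stands directly on C5 on both sides of each reaction, so it is attached to an atom whose bonds change.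

A difference of 1.0 kcal/mol or less is too close to call; above that, the lower reaction energy is the more negative or less positive one; either member's reaction energy is a difference between the separate, relaxed molecules of the two sides: right-hand side less left-hand side; the reaction energies compared are electronic ones, for the gas phase; structures are not part of the comparison: reactants and products are those optimised at B3LYP-D3(BJ)/def2-SVP for both levels.

The phenyl member has a reaction energy of -54.6 kcal/mol at B3LYP-D3(BJ)/def2-SVP, the ethyl member one of -64.2 kcal/mol; the difference comes to 9.6 kcal/mol, and the lower value belongs to the ethyl member.

At ωB97M-V/def2-TZVP the phenyl member shows a reaction energy of -57.8 kcal/mol, the ethyl member one of -66.4 kcal/mol: a difference of 8.6 kcal/mol, and the ethyl member lies lower.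

On paper, the ethyl member's reaction forwards and the phenyl member's backwards add up to an exchange, whose energy is the ethyl member's reaction energy less the phenyl member's.

Between B3LYP-D3(BJ)/def2-SVP and ωB97M-V/def2-TZVP the shifts in reaction energy are -3.2 kcal/mol for the phenyl member, -2.2 kcal/mol for the ethyl member; the difference was -9.6 kcal/mol and becomes -8.6 kcal/mol: a change of 1.0 kcal/mol.

From 491 reactions of this class 566 pairs were formed and counted: by size, reaction energies shift by 2.5 kcal/mol in the median and differences change by 0.5 kcal/mol; eight in ten differences change by no more than 1.4 kcal/mol; a lower member can be named at B3LYP-D3(BJ)/def2-SVP in 448 pairs: at ωB97M-V/def2-TZVP the same member is lower in 405, the other in 11, and the call is too close in 32; this pair is one of the pairs counted for the class.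

For one more pair from the class, no correction is applied: the difference at B3LYP-D3(BJ)/def2-SVP is taken over at ωB97M-V/def2-TZVP, and eight times out of ten that misses by 1.4 kcal/mol or less; the ranking is kept in 405 of 448 ranked pairs; for a single reaction energy the median shift is 2.5 kcal/mol: at least twice a difference's 0.5 kcal/mol; the counts compare one setting with the other and give no verdict on either level.

This pair: a change of 1.0 kcal/mol in the difference, within the 1.4 kcal/mol that covers eight pairs in ten; the ethyl member stays the lower member, at B3LYP-D3(BJ)/def2-SVP and at ωB97M-V/def2-TZVP.

How often such an estimate holds was counted on some computed cases of the class; for further cases it may hold less often.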